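`C/[N+:8]([O-:4])=[CH:5]/C1CC1.FC[C:2]#[CH:6]>>C[N:8]1[O:4][C:2](CF)=[CH:6][C@@H:5]1C1CC1`

`C=C/[CH:5]=[N+:8](/C)[O-:4].FC[C:2]#[CH:6]>>C=C[C@H:5]1[N:8](C)[O:4][C:2](CF)=[CH:6]1`

One class holds both reactions shown: taken from left to right as drawn, either one is a 1,3-dipolar cycloaddition of a nitrone to an alkyne.

Both reactions have the same alkyne on the left-hand side: its triple bond joins C2 and C6, C2 carries a fluoromethyl group and C6 a hydrogen. The nitrone beside it has the same core in both reactions, a double bond C5-N8, a single bond N8-O4, a methyl group on N8, a formal positive charge on N8 and a formal negative charge on O4. On the right-hand side of each reaction stands a single neutral molecule, built around a five-membered ring of the atoms N8, O4, C2, C6 and C5. This molecule has two bonds that the left-hand side lacks, C5-C6 and O4-C2. The double bond C5-N8 drops to a single bond, and the triple bond C6-C2 drops to a double bond. The formal charges on N8 and O4 are gone. The one group that is changed is the substituent on C5: a cyclopropyl group in the cyclopropyl member and a vinyl group in the vinyl member. On each side that group sits directly on C5, an atom whose bonds change: on the left, on a carbon of the double bond to N8; on the right, on a ring carbon bonded to N8 and C6.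

One definition serves both members: right-hand side less left-hand side, taken between the separate, relaxed molecules of the two sides; structures are not part of the comparison: reactants and products are those optimised at B3LYP-D3(BJ)/def2-SVP for both levels; which member has the lower, that is the more negative, reaction energy is said only for differences above 1.0 kcal/mol; neither the kind of energy nor the medium changes: each number is an electronic reaction energy in the gas phase.

For the reaction energy at B3LYP-D3(BJ)/def2-SVP the calculation returns -51.7 kcal/mol for the cyclopropyl member and -44.9 kcal/mol for the vinyl member; the difference comes to 6.8 kcal/mol, and the lower value belongs to the cyclopropyl member.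

The reaction energies at B3LYP-D3(BJ)/def2-TZVP are -42.7 kcal/mol (the cyclopropyl member) and -37.4 kcal/mol (the vinyl member); the difference comes to 5.3 kcal/mol, and the lower value belongs to the cyclopropyl member.

The difference, the vinyl member's reaction energy less the cyclopropyl member's, is itself a reaction energy: that of a formal exchange, the vinyl member's reaction run forwards and the cyclopropyl member's run backwards.

From B3LYP-D3(BJ)/def2-SVP to B3LYP-D3(BJ)/def2-TZVP, +9.0 kcal/mol is the shift of the cyclopropyl member's reaction energy and +7.5 kcal/mol that of the vinyl member's: the difference goes from +6.8 kcal/mol to +5.3 kcal/mol, a change of 1.5 kcal/mol.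

For 301 pairs from 307 reactions of the class, 0.6 kcal/mol is the median size of a difference's change, 7.6 kcal/mol that of a reaction energy's shift; in eight pairs out of ten the change is 1.0 kcal/mol or less; for the 193 pairs that can be ranked at B3LYP-D3(BJ)/def2-SVP, the ranking at B3LYP-D3(BJ)/def2-TZVP is the same in 177, reversed in none and too close to call in 16; this pair was itself counted.

In the case of one more pair from this class, the difference at B3LYP-D3(BJ)/def2-SVP serves as the estimate at B3LYP-D3(BJ)/def2-TZVP, to within 1.0 kcal/mol eight times out of ten; in 177 of the 193 ranked pairs the lower member stays the same; for a single reaction energy the median shift is 7.6 kcal/mol, two times the difference's 0.6 kcal/mol or more; agreement between the two settings is counted; the accuracy of either level is a separate matter.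

This pair's own difference changes by 1.5 kcal/mol between the two settings, outside the rule's 1.0 kcal/mol; the cyclopropyl member stays the lower member, at B3LYP-D3(BJ)/def2-SVP and at B3LYP-D3(BJ)/def2-TZVP.

How often such an estimate holds was counted on some computed cases of the class; for further cases it may hold less often.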